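`FC(F)(F)[C:2]1=[CH:9][C@@H:3](F)[O:1]1>>FC(F)(F)[C:2](/[CH:9]=[CH:3]/F)=[O:1]`

`CC[C@H:3]1[CH:9]=[C:2](C(F)(F)F)[O:1]1>>CC/[CH:3]=[CH:9]/[C:2](C(F)(F)F)=[O:1]`

The pair shown is made of two reactions of a single class: from left to right as drawn, a four-electron ring opening of a 2H-oxete each time.

The fluoro member and the ethyl member begin alike: each left-hand side is a four-membered ring of one oxygen and three carbons, with a trifluoromethyl group on one of those carbons. By the labels of the drawing, the ring runs from O1 to C2, C9 and C3 and back to O1, with a double bond between C2 and C9. Each right-hand side is an open-chain ketone, with C2 as its carbonyl carbon and O1 as its carbonyl oxygen. The O1-C3 bond breaks, and the ring is gone. O1-C2 rises to a double bond, C9-C3 rises to a double bond, and C2-C9 drops to a single bond. The one group that differs stands on C3: a fluorine atom in the fluoro member, an ethyl group in the ethyl member. On the left-hand side, that group sits on an atom whose bonds change, the ring carbon of the bond that breaks. On the right-hand side, it sits on the same atom, now one end of the C9-C3 double bond. The ethyl group is bonded to C3 through its methylene carbon, and its methyl carbon is bonded to that methylene carbon.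

Gas phase and electronic energy are common to the four reaction energies; reaction energies are ranked with their signs, the more negative being the lower, and not ranked at 1.0 kcal/mol or less apart; right-hand side less left-hand side, taken between the reactant and the product, each at its lowest located minimum: that is either member's reaction energy; the four numbers rest on the structures optimised at B3LYP-D3(BJ)/def2-SVP.

At M06-2X/def2-TZVP, -22.6 kcal/mol is computed as the reaction energy of the fluoro member, -24.2 kcal/mol as that of the ethyl member; the ethyl member's reaction energy is the lower of the two, by 1.6 kcal/mol.

For the reaction energy at ωB97M-V/def2-TZVP the calculation returns -22.8 kcal/mol for the fluoro member and -24.2 kcal/mol for the ethyl member, so that the ethyl member lies 1.4 kcal/mol lower.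

Run the ethyl member's reaction forwards and the fluoro member's backwards, on paper: the energy of that exchange is the ethyl member's reaction energy less the fluoro member's.

The step from M06-2X/def2-TZVP to ωB97M-V/def2-TZVP changes the reaction energy of the fluoro member by -0.2 kcal/mol and that of the ethyl member by 0.0 kcal/mol; the difference between the two changes by 0.2 kcal/mol, from -1.6 kcal/mol to -1.4 kcal/mol.

From 264 reactions of this class 368 pairs were formed and counted: the median sizes are 0.3 kcal/mol for the shift of a reaction energy and 0.4 kcal/mol for the change of a difference; in eight pairs out of ten the change stays at 0.8 kcal/mol or less; for the 296 pairs that can be ranked at M06-2X/def2-TZVP, the ranking at ωB97M-V/def2-TZVP is the same in 280, reversed in none and too close to call in 16; this pair was itself counted.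

If the pair is a new one of this class, the difference at M06-2X/def2-TZVP is kept as the estimate at ωB97M-V/def2-TZVP, with 0.8 kcal/mol either way covering eight cases out of ten; the ranking is kept in 280 of 296 ranked pairs; for a single reaction energy the median shift, 0.3 kcal/mol, is not above the 0.4 kcal/mol by which a difference changes; what is measured is the change of level, not the error of either level.

For this pair the rule is off by 0.2 kcal/mol, a miss within the 0.8 kcal/mol that covers eight pairs in ten; at M06-2X/def2-TZVP as at ωB97M-V/def2-TZVP, the lower reaction energy belongs to the ethyl member.

How often such an estimate holds was counted on some computed cases of the class; for further cases it may hold less often.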